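`[Cu:5]<-1([B:1]2OC(C)(C(C)(O2)C)C)(<-[CH:3](CNc2nc(N)c(C(=O)c3ncccc3)s2)=[CH2:4]1)<-[C:2]1N(c2c(cccc2C)C)C=CN1c1c(cccc1C)C`

Dear colleague, next to the copper, Cu5, sit three groups: a pinacol boryl group held through B1, an alkene held through C3 and C4, and a carbene held through C2. Here is the step: `[Cu:5]<-1([B:1]2OC(C)(C(C)(O2)C)C)(<-[CH:3](CNc2nc(N)c(C(=O)c3ncccc3)s2)=[CH2:4]1)<-[C:2]1N(c2c(cccc2C)C)C=CN1c1c(cccc1C)C>>[Cu:5](<-[C:2]1N(C=CN1c1c(C)cccc1C)c1c(C)cccc1C)[C@@H:3]([CH2:4][B:1]1OC(C(C)(O1)C)(C)C)CNc1sc(c(N)n1)C(=O)c1ncccc1`. Arrows in the drawing mark ligand atoms that lend electrons to the metal, and arrows from neighbouring carbons stand for one side-on hold. In the starting complex Cu5 bears a dixylyl imidazolylidene carbene. Its carbon C2 lies between the two ring nitrogens. The boryl ring holds B1, two oxygens and two carbons, and each of those carbons bears two methyl groups. The alkene is the end of an allyl side chain: C4 is the terminal methylene carbon, and C3 carries one hydrogen and the rest of the chain. That chain leads to a secondary amine on an aminothiazole, and the thiazole also bears a pyridyl ketone. The step is the shift of a boryl group from copper to the end carbon of a bound alkene. In the final drawing Cu5 holds the carbene and sits on C3, now a stereocentre, while C4 carries the pinacol boryl group. The neural network potential OrbMol v2 yielded geometries and energies; OrbMol v2 was fitted to ωB97M-V/def2-TZVPD, and a small network taught at this level on similar steps corrected energies and geometries alike. Which atoms move? By the drawing, C4-B1 forms, and Cu5-B1 and Cu5-C4 break. Does the boron have to land on C4? The drawing set the direction of addition, the calculation did not choose it, and the direction with Cu5 on C4 is not covered here. What about the ketone, the pyridine and the amines in the same molecule? No other reactive group of the molecule was tested. Which spin state applies? The complex was treated as a singlet at all three points.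

Now the shape at the three points. Does the boryl group leave copper early? Cu5-B1 runs from 2.03 Å at the start to 2.05 Å in the transition structure. What happens on the carbon that takes the boron? Cu5-C4 passes from 2.01 Å through 1.96 Å at the saddle point to 2.95 Å. C4-B1 is 1.56 Å at the end, and no length is given for C4-B1 at the saddle, where the method is less sure. What does the alkene itself do along the way? C3-C4 reads 1.47 Å at the saddle, against 1.40 Å at the start and 1.55 Å at the end. Where does the copper go on the inner carbon? Cu5-C3 stands at 2.02 Å at the transition state, against 2.10 Å at the start and 1.96 Å at the end. And the carbene? At the start Cu5-C2 is 1.95 Å, at the transition state 1.89 Å, at the end 1.93 Å.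

Now the energies. Counting starts at the starting minimum, in gas-phase electronic energy. This step has a 6.5 kcal/mol barrier. One initial conformer lies behind the barrier. Counted from the start, the final form is 24.9 kcal/mol lower, which leaves a barrier of 31.4 kcal/mol for the way back. The electronic energies hold no zero-point energy. Just this step of the cycle was computed.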